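Notes on this one, straight from the drawing: `C/[CH:8]=[C:3](C)/[C:9](N)=[CH:2]/N>>C[CH:8]1[CH:2](N)[C:9](N)=[C:3]1C` starts from an open chain of four carbons, C8, C3, C9 and C2, with a methyl group on C8 and on C3 and an amino group on C9 and on C2. What changes in this step is this: a carbon-carbon bond forms, a carbon-carbon single bond becomes a double bond and two carbon-carbon double bonds become single bonds; the class of this step holds steps that start from one molecule, taken from a public data set and computed anew, that share one pattern of such changes with it. In the steps of one class the same bonds change and the same ones share an atom; the members have at most 10 non-hydrogen atoms.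

The reactant is a conjugated diene, with double bonds C3-C8 and C9-C2 joined through the single bond C9-C3. The chain ends, C8 and C2, each carry one hydrogen. Across C3-C8 the methyl group on C8 is drawn trans to C9, and across C9-C2 the amino group on C2 is drawn trans to C3. C8 and C2 are the atoms that link up: C2-C8 forms. C9-C2 drops to a single bond, C3-C8 drops to a single bond, and C9-C3 rises to a double bond. The product is a cyclobutene, and what is new in it is the ring closed by C2-C8. C8 is now a saturated carbon bearing its methyl group and a hydrogen, C2 a saturated carbon bearing its amino group and a hydrogen, while C9 with its amino group and C3 with its methyl group now carry the ring double bond.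

On geometries from B3LYP-D3(BJ)/def2-SVP throughout: electronic energies in the gas phase, with barriers from the minimum at the reactant end of the path. This step's barrier reads 30.8 kcal/mol at B3LYP-D3(BJ)/def2-SVP and 32.8 kcal/mol at ωB97M-V/def2-TZVP, a move by +2.0 kcal/mol. Eight of ten of the 388 steps of its class computed alike show a move between -0.1 kcal/mol and +2.5 kcal/mol, with a median of +1.2 kcal/mol: this step lies inside that span. The class moves by +1.2 kcal/mol in the median, by less than its allowance; on a single step the median may help or not; for a next step computed alike expect the barrier at ωB97M-V/def2-TZVP within 1.3 kcal/mol of its barrier at B3LYP-D3(BJ)/def2-SVP plus the class's median: eight of ten or more of the counted steps lay inside. Taken as it is, this step's barrier at B3LYP-D3(BJ)/def2-SVP misses the one at ωB97M-V/def2-TZVP by 2.0 kcal/mol; the class's median added gives a sum of 32.0 kcal/mol, 0.8 kcal/mol away: within the allowance. The 388 steps counted include this step.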